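Student: In the step `O=[C:4]1[NH:2][CH:5]=[CH:6][C@@H:1]1[CH3:8]>>[H]/[N:2]=[CH:5]/[CH:6]=[CH:1]\[C:4](=O)[CH3:8]`, where along the path does each bond change, and how high is the climb?

Start with what the drawing shows. The reactant `[CH3:8][C@H:1]1[CH:6]=[CH:5][NH:2][C:4]1=O` is a ring of five atoms. C4 is the carbonyl carbon; it is bonded to the nitrogen N2, which carries a hydrogen, and to C1. C1 is the saturated ring carbon and bears the methyl group C8. C5 and C6 are joined by a double bond, with C5 on the nitrogen and C6 on C1. The product `[H]/[N:2]=[CH:5]/[CH:6]=[CH:1]\[C:4]([CH3:8])=O` is an open chain. To get there, C8-C1 breaks, C8-C4 forms and N2-C4 breaks, while C1 and C4 stay bonded. In the drawing C1-C6 rises to a double bond, C6-C5 drops to a single bond, and C5-N2 rises to a double bond. The methyl carbon therefore moves from one carbon to its neighbour, and the ring opens at the nitrogen.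

What would one expect from these structures alone? The forecaster reasoned that nothing in the molecule is charged or radical, so the methyl group would have to travel as a bridge between C1 and C4. It reasoned that such a shift of a neutral methyl group should be costly, and that giving up the delocalisation of the nitrogen lone pair into the carbonyl should add to the cost. The barrier was therefore expected to be very high. The forecaster thought the product would lie above the reactant, which should push the transition state toward the product side. On the sequence, the forecaster argued that C8-C1 should loosen before C4 could accept the methyl group, and that N2-C4 would give way only once C8-C4 was mostly made. It pictured a stage of methyl migration and then a stage of ring opening, all over a single saddle point.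

Now walk along the path. Two conventions come beforehand: energies are given in electronic energy at B3LYP-D3(BJ)/def2-SVP in the gas phase, unless something else is named, and a barrier is counted from the minimum at the reactant end of the path; and bond orders are Wiberg bond orders in the IAO basis.

Look at the methyl carbon and its two partners near the reactant end of the stretch, and check the amide bond beside them: at 26% of the stretch of the path in which the bonds change the electronic energy at B3LYP-D3(BJ)/def2-SVP in the gas phase is 47.5 kcal/mol above the minimum at the reactant end of the path, with C8-C4 at 2.16 Å (bond order 0.15), C8-C1 at 2.03 Å (0.68), N2-C4 at 1.43 Å (1.02).

Next comes the top of the climb. The calculation gives a barrier of 61.9 kcal/mol in electronic energy above the minimum at the reactant end of the path at B3LYP-D3(BJ)/def2-SVP in the gas phase. A single-point energy on the same geometry gives a barrier of 62.2 kcal/mol in electronic energy above the minimum at the reactant end of the path at ωB97M-V/def2-TZVP//B3LYP-D3(BJ)/def2-SVP in the gas phase. On the height, the blind forecast of 62.0 kcal/mol for the barrier in electronic energy above the minimum at the reactant end of the path at B3LYP-D3(BJ)/def2-SVP in the gas phase came out 0.1 kcal/mol too high, which counts as a hit.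

Where does this saddle point lie on the stretch? By the calculation, the transition state comes at 52% of the stretch of the path in which the bonds change. On its position, the blind forecast that the transition state would be late does not hold: judged by how far the bond changes have come, the transition state is central.

How do the three bonds line up? For the methyl group's old bond and the amide bond, the calculation says that along the path C8-C1 changes before N2-C4. For the new bond and the amide bond, along the path N2-C4 lags behind C8-C4. For the two bonds of the methyl carbon itself, the blind forecast that C8-C1 would change before C8-C4 along the path has the numbers leaning in its favour: near the reactant end of the stretch they put C8-C1 ahead, though not by enough on every measure for a firm call. On the number of stages, the forecast that the path would run in two stages does not hold: along the path the bonds change in one stage.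

Finally, look at the product end of the stretch, where the question is how far the nitrogen stands from the carbonyl carbon and where the methyl group now sits: at 100% of the stretch of the path in which the bonds change the electronic energy at B3LYP-D3(BJ)/def2-SVP in the gas phase is 41.7 kcal/mol above the minimum at the reactant end of the path, with C8-C4 at 1.53 Å (bond order 0.96), C8-C1 at 2.50 Å (0.01), N2-C4 at 2.20 Å (0.15).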